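`[N-:9]=[N+:7]=[O:4].C[C:5](C)=[CH:8]C(=O)C(F)(F)F`

Two methyl groups sit on C5 and a trifluoroacetyl group and one hydrogen on C8 in the reaction `[N-:9]=[N+:7]=[O:4].C[C:5](C)=[CH:8]C(=O)C(F)(F)F>>C[C:5]1(C)[N:9]=[N:7][O:4][C@H:8]1C(=O)C(F)(F)F`. The other partner is a chain of three atoms, with O4 and N9 at its ends and N7 in the middle. The drawing joins O4 to C8 and N9 to C5, so a ring of five atoms closes. Two bonds form, O4-C8 and N9-C5. C8-C5 drops to a single bond, and O4-N7 drops to a single bond. The step drawn here, read from left to right, is a 1,3-dipolar cycloaddition of nitrous oxide to an alkene. In the transition state, the carbonyl of the trifluoroacetyl group is s-cis to the reacting C8-C5 double bond.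

The forecaster judged nitrous oxide a very poor dipole. Bending the linear molecule should cost energy, and the two methyl groups on C5 should obstruct the approach. The forecaster expected both costs to appear in the barrier. For the overall energy, the forecaster reasoned that two pi bonds would give way to two sigma bonds. It argued that the new nitrogen-oxygen single bond would be weak and that the conjugation of the enone would be given up. The forecaster concluded that the product should still lie below the reactants.

How high is the saddle point? The level is ωB97M-V/def2-TZVP//B3LYP-D3(BJ)/def2-SVP in the gas phase, the energies are given in electronic energy and a barrier is counted from the separated molecules, unless something else is named. The calculation finds a barrier of 33.2 kcal/mol at ωB97M-V/def2-TZVP//B3LYP-D3(BJ)/def2-SVP in the gas phase, in electronic energy, above the separated molecules. The blind forecast of 27.0 kcal/mol for the barrier in electronic energy above the separated molecules at ωB97M-V/def2-TZVP//B3LYP-D3(BJ)/def2-SVP in the gas phase was 6.2 kcal/mol too low.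

The same saddle point carries other numbers in other kinds of energy. With zero-point energy comes a barrier of 34.2 kcal/mol at ωB97M-V/def2-TZVP//B3LYP-D3(BJ)/def2-SVP in the gas phase, in electronic energy with zero-point energy, above the separated molecules. The enthalpy of activation is the difference in enthalpy between the saddle point and the separated molecules, which includes zero-point and thermal energy and the pressure-volume term. This step has a barrier of 33.2 kcal/mol at ωB97M-V/def2-TZVP//B3LYP-D3(BJ)/def2-SVP in the gas phase, in enthalpy, above the separated molecules. The free energy brings a barrier of 46.0 kcal/mol at ωB97M-V/def2-TZVP//B3LYP-D3(BJ)/def2-SVP in the gas phase, in free energy (harmonic, 1 atm), above the separated molecules. The standard state is the next choice, and it leads to a barrier of 44.1 kcal/mol at ωB97M-V/def2-TZVP//B3LYP-D3(BJ)/def2-SVP in the gas phase, in free energy (harmonic, 1 M), above the separated molecules.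

Now the geometries stay fixed and the method varies: one set of structures, the saddle point and the minima on both sides as optimised at B3LYP-D3(BJ)/def2-SVP, gives a barrier in electronic energy above the separated molecules in the gas phase of 28.4 kcal/mol at B3LYP-D3(BJ)/def2-SVP, 32.4 kcal/mol at B3LYP-D3(BJ)/def2-TZVP, 33.3 kcal/mol at ωB97X-D/6-311+G(d,p), 32.3 kcal/mol at ωB97X-D/def2-SVP and 33.2 kcal/mol at ωB97M-V/def2-TZVP.

A continuum solvent comes last. For acetonitrile, at B3LYP-D3(BJ)/def2-SVP, in electronic energy, a conductor-like polarizable continuum model of acetonitrile in place of the gas phase raises the barrier, counted from the separated molecules, by 1.2 kcal/mol.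

Where does the step lead? The path shows a -2.4 kcal/mol reaction energy at ωB97M-V/def2-TZVP//B3LYP-D3(BJ)/def2-SVP in the gas phase, in electronic energy, between the minima at the two ends of the path. The two sides have a -6.2 kcal/mol reaction energy at ωB97M-V/def2-TZVP//B3LYP-D3(BJ)/def2-SVP in the gas phase, in electronic energy, between the separate, relaxed molecules of the two sides. The blind forecast of -15.0 kcal/mol for the reaction energy in electronic energy between the separate, relaxed molecules of the two sides at ωB97M-V/def2-TZVP//B3LYP-D3(BJ)/def2-SVP in the gas phase was 8.8 kcal/mol too low.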